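Which bonds have to be made and broken in `CC(C)[C@H:2]1[CH:7]=[CH:8][S:1]1>>CC(C)/[CH:2]=[CH:7]/[CH:8]=[S:1]`?

S1-C2 has to break, and no bond between a new pair of atoms has to form. The step drawn here, read from left to right, is a four-electron ring opening of a 2H-thiete. The reactant is a four-membered ring of S1, C2, C7 and C8, with a double bond between C7 and C8 and with sulfur joined to both C2 and C8. C2 is a stereocentre that carries one hydrogen and the isopropyl group. In the step, S1-C8 rises to a double bond, C7-C2 rises to a double bond and C8-C7 drops to a single bond. The product is an open-chain thioaldehyde: S1 is now bonded to C8 alone, and C2 bears its hydrogen and the isopropyl group on a trans double bond.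

Both barriers are electronic energies in the gas phase, counted from the reactant at its lowest located minimum, on geometries from B3LYP-D3(BJ)/def2-SVP. At M06-2X/def2-TZVP this step's barrier is 27.2 kcal/mol, at ωB97M-V/def2-TZVP 27.0 kcal/mol: a move by -0.2 kcal/mol. In its class 106 steps are computed alike, median move 0.0 kcal/mol; eight of ten of those steps lie between -0.2 kcal/mol and +0.6 kcal/mol: this step lies at the lower edge of that span. A small median move, 0.0 kcal/mol: the allowance is what to mind; for a next step computed alike, put the ωB97M-V/def2-TZVP barrier at the M06-2X/def2-TZVP barrier plus the class's median, allowance 0.6 kcal/mol: the sum lay that near in eight of ten or more of the steps counted. Left as they are, this step's two barriers are 0.2 kcal/mol apart; the class's median added gives a sum of 27.2 kcal/mol, 0.2 kcal/mol away: within the allowance. This step is itself among the 106 steps counted.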